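`C[C@H:4](c1ccoc1)[c:6]1[n:5][o:3][c:2](=O)[o:1]1`

As drawn, the reacting carbon C4 bears a methyl group, a hydrogen and a furan ring, and its fourth bond goes to C6, a member of a five-membered heterocycle. The atoms of that ring, in sequence, are C6, N5, O3, C2 and O1, with O1 bonded back to C6; C2 also carries an unlabelled carbonyl oxygen outside the ring. The step as drawn is `C[C@H:4](c1ccoc1)[c:6]1[n:5][o:3][c:2](=O)[o:1]1>>C[C@H:4](c1ccoc1)[N:5]=[C:6]=[O:1].O=[C:2]=[O:3]`. The step drawn here, read from left to right, is a loss of carbon dioxide from a dioxazolone to an isocyanate (the Lossen type).

On the left stands one molecule, the dioxazolone `C[C@H:4](c1ccoc1)[c:6]1[n:5][o:3][c:2](=O)[o:1]1`. On the right stand two, the isocyanate `C[C@@H:4]([N:5]=[C:6]=[O:1])c1ccoc1` and carbon dioxide `O=[C:2]=[O:3]`. The new bond on the product side is C4-N5, which joins the carbon bearing the methyl group and the furan ring to nitrogen. Three bonds are gone: C4-C6, outside the ring, and the ring bonds N5-O3 and C2-O1. In the isocyanate, C6 is bonded only to N5 and O1, and C6-O1 rises to a double bond. In carbon dioxide, C2 holds O3 and the former carbonyl oxygen, and O3-C2 rises to a double bond.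

By reaction energy is meant the difference between the separate, relaxed molecules of the two sides; all energies are electronic energies in the gas phase; both levels are run on one set of geometries, from B3LYP-D3(BJ)/def2-SVP. This step's reaction energy reads -38.8 kcal/mol at M06-2X/def2-TZVP and -37.1 kcal/mol at ωB97M-V/def2-TZVP: a shift of +1.7 kcal/mol. For this class (256 counted steps), the same change of level shifts the reaction energy by +1.6 kcal/mol in the median, by +1.4 kcal/mol to +1.9 kcal/mol in eight of ten; this step, one of those counted, lies inside that span. As to a further step of the class, its reaction energy at M06-2X/def2-TZVP plus 1.6 kcal/mol stands for the one at ωB97M-V/def2-TZVP, allowing 0.3 kcal/mol (how far that span reaches from its median); what the margin covers is the shift's spread among the counted steps, not the error of either level. Worked on this step, -38.8 kcal/mol plus 1.6 kcal/mol makes -37.2 kcal/mol; the value computed at ωB97M-V/def2-TZVP is -37.1 kcal/mol; the two values lie 0.1 kcal/mol apart, inside the margin.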